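Which bonds have to be made and broken in `[CH:3]#[N+:8][NH-:6].C[C:2](C)=[CH:9]C#N>>C[C:2]1(C)[NH:6][N:8]=[CH:3][C@H:9]1C#N`, and what barrier does the calculation give for this step? The step drawn here, read from left to right, is a 1,3-dipolar cycloaddition of a nitrile imine to an alkene.

The two bonds that form are C3-C9 and N6-C2. Neither partner loses a bond outright: C3-N8 drops from a triple to a double bond, and C9-C2 drops to a single bond. N8-N6 is drawn single on both sides of the arrow.

The first molecule, `[CH:3]#[N+:8][NH-:6]`, is a chain of three heavy atoms. C3 bears one hydrogen and is joined by the triple bond to N8. N8 carries the formal positive charge and is bonded to N6, which bears one hydrogen and the formal negative charge. The second molecule, `C[C:2](C)=[CH:9]C#N`, is the alkene, with its double bond between C2 and C9. C2 bears two methyl groups, while C9 bears one hydrogen and the cyano group. The two ends of this double bond therefore carry different groups, and the drawn reaction pairs them in one way: C3 with the cyano-bearing C9, and N6 with the dimethyl-bearing C2. At the saddle point, the reacting atoms C3, N8, N6, C2 and C9 form a ring of five atoms.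

The product, `C[C:2]1(C)[NH:6][N:8]=[CH:3][C@H:9]1C#N`, is an uncharged five-membered ring closed by the new bonds C3-C9 and N6-C2. C2 is now a ring carbon with two methyl groups, and C9 is drawn as a stereocentre with a defined configuration.

On geometries from B3LYP-D3(BJ)/def2-SVP throughout: electronic energies in the gas phase, with barriers from the separated molecules. From B3LYP/def2-SVP to B3LYP-D3(BJ)/def2-SVP this step's barrier goes from 12.3 kcal/mol to 5.4 kcal/mol: by -6.9 kcal/mol. Eight of ten of the 173 steps of its class computed alike show a move between -7.9 kcal/mol and -5.7 kcal/mol, with a median of -6.6 kcal/mol: this step lies inside that span. A next step of this class computed alike: its barrier at B3LYP/def2-SVP plus the class's median, give or take 1.3 kcal/mol, is what to expect at B3LYP-D3(BJ)/def2-SVP: it held in eight of ten or more of these steps. This step's own sum, 5.7 kcal/mol, misses its barrier at B3LYP-D3(BJ)/def2-SVP by 0.3 kcal/mol: within the allowance; with nothing added the two barriers lie 6.9 kcal/mol apart; this step is one of the 173 steps counted.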